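What could the forecaster see, and what could it not see? The forecaster had the drawn structures and the list of bonds that change, and it had no number from the calculation. The drawing shows the lactone `CC(C)C[C:5]1=[CH:6][CH2:1][O:2][C:8](=O)[CH2:4]1`, a six-membered ring with an isobutyl group, going over into the diene `[CH2:1]=[CH:6][C:5](=[CH2:4])CC(C)C` and carbon dioxide `O=[C:8]=[O:2]`. C4-C8 and C1-O2 break. C4-C5, C6-C1 and O2-C8 each rises to a double bond, and C5-C6 drops to a single bond.

What would a reader of these drawings have to decide? Three things: the height of the barrier, the two stretched lengths, and the position of the saddle point on the path. The forecaster pictured the step as the reverse of a cycloaddition of carbon dioxide to a diene. The forecaster reasoned that the extrusion would be a thermal pyrolysis needing harsh heating, and that its barrier should be set accordingly. The forecaster expected the two breaking bonds to stand at different stages. The forecaster reasoned that stretching C1-O2 would put negative charge on the carboxyl fragment and positive allylic character on the carbon framework. That framework should then be helped by the developing diene. C4-C8 should have less to gain from polarization, and the forecaster expected it to stretch less. The forecaster pictured both bonds well beyond their normal lengths, and it pictured the carbon dioxide fragment as already close to linear. The forecaster concluded that the transition state would lie late on the path.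

A height needs a stated reference, and here barriers are counted from the reactant at its lowest located minimum; unless something else is named they are given in free energy (low modes after Grimme, 1 atm), in the gas phase, at ωB97X-D/def2-TZVP//B3LYP-D3(BJ)/def2-SVP. How high is the climb from the lactone? The calculation gives a barrier of 40.2 kcal/mol in free energy (low modes after Grimme, 1 atm) above the reactant at its lowest located minimum at ωB97X-D/def2-TZVP//B3LYP-D3(BJ)/def2-SVP in the gas phase. The blind forecast of 40.0 kcal/mol for the barrier in free energy (low modes after Grimme, 1 atm) above the reactant at its lowest located minimum at ωB97X-D/def2-TZVP//B3LYP-D3(BJ)/def2-SVP in the gas phase was 0.2 kcal/mol too low, which counts as a hit. And the balance between the two ends? The step as a whole carries a reaction energy in free energy (low modes after Grimme, 1 atm) between the separate, relaxed molecules of the two sides at ωB97X-D/def2-TZVP//B3LYP-D3(BJ)/def2-SVP in the gas phase that comes to -13.3 kcal/mol.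

An energy leaves the geometry open, and the geometry has to be checked next. For the carbon-carbon bond, the optimised path sets a C4-C8 distance of 1.52 Å at the reactant end of the path against a C4-C8 distance of 1.75 Å at the transition state. The forecast of 2.02 Å for C4-C8 was 0.27 Å too long. The carbon-oxygen bond shows a C1-O2 distance of 1.43 Å at the reactant end of the path set against a C1-O2 distance of 2.22 Å at the transition state. The forecast of 2.25 Å for C1-O2 was 0.03 Å too long, which counts as a hit.

Distances alone leave open how much of each bond remains, and a further measure is needed. Charges are IAO charges and bond orders are Wiberg bond orders in the IAO basis, at B3LYP-D3(BJ)/def2-SVP. How much of the two breaking bonds survives at the saddle point? The bond order of C4-C8 at the transition state, 0.63, is larger than that of C1-O2, 0.27. The ring also shows a C4-C5 bond order of 1.26 at the transition state, a C6-C1 bond order of 1.54 and an O2-C8 bond order of 1.51. The middle bond of the carbon chain shows a C5-C6 bond order of 1.37.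

And the sequence along the path? Along the path the bonds change in one stage, and along the path C1-O2 changes before C4-C8. How far has each breaking bond come, as a share of its whole change? C4-C8 has made 34% of its change in bond order at the transition state, and C1-O2 has made 71% of its change in bond order. On average the two breaking bonds stand at 53% of their change in bond order. The blind forecast that the transition state would be late does not hold: the saddle point is central.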